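A: The structures: `O=C(Nc1ccc(C(=O)/[CH:5]=[CH:7]/c2c3c(cccc3)ccc2O)cc1)CSc1[nH]c2ccccc2n1.[CH:9]1C[CH:6]=[CH:2][CH:1]=1>>O=C([C@@H:5]1[C@H:7]([C@@H:6]2C[C@H:9]1[CH:1]=[CH:2]2)c1c(O)ccc2ccccc12)c1ccc(cc1)NC(=O)CSc1nc2c([nH]1)cccc2`. The forecaster thought at once that the cyclopentadiene would act as the diene and the enone double bond of the substrate as the dienophile.

B: What class of step is this?

A: In kind, the step is a Diels-Alder reaction.

B: Which atoms become bonded?

A: In the product C7 is bonded to C6 and C5 is bonded to C9. C5 bears the ketone and C7 bears the hydroxynaphthyl ring.

B: Would those two bonds form evenly?

A: The forecaster expected them to form in one step but unevenly. It reasoned that the ketone would put the largest acceptor coefficient on C7. C6 should then attack there first, so C7-C6 should be clearly shorter than C5-C9.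

B: Does anything work against that?

A: The forecaster judged that the ring on C7 would hinder approach. That should reduce the unevenness without reversing it.

B: And how high would the barrier be?

A: The forecaster thought the diene would be very reactive and the ketone would activate the dienophile moderately. It argued that the reaction would destroy the conjugation running from the aryl ketone into the naphthol ring, and that this ring would weaken the acceptor character of the enone. Those effects should raise the barrier above that of a simple enone. The forecaster reasoned that attraction between the diene and the large aromatic surfaces would recover part of the increase.

B: Now to the calculation.

A: Both geometries and energies were computed with OrbMol v2, a neural network potential. The potential was fitted to ωB97M-V/def2-TZVPD. A small network trained on related steps at the potential's target DFT level corrected geometries and energies alike. Numbers mean gas-phase electronic energy, measured from the isolated molecules.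

B: How high is the step?

A: The calculation finds a 16.5 kcal/mol barrier. The blind guess of 15.0 kcal/mol for the barrier lay 1.5 kcal/mol too low. The barrier belongs to one starting conformer.

B: And the reaction as a whole?

A: Its energy balance is a -27.5 kcal/mol reaction energy, between the isolated, relaxed molecules of both sides.

B: Let us turn to the bonds.

A: Charges and Wiberg bond orders stem from GFN2-xTB.

B: How far have the two new bonds come?

A: The saddle point has C7-C6 with a bond order of 0.32 at the saddle point and C5-C9 with a bond order of 0.31.

B: And the bonds of the two reactants?

A: On the substrate's side there is C5-C7 with a bond order of 1.42 in the transition structure. The carbons of the cyclopentadiene show C6-C2 with a bond order of 1.46, C2-C1 with a bond order of 1.39 and C1-C9 with a bond order of 1.48.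

B: What are the distances in the product?

A: The computed values are a C7-C6 distance of 1.57 Å at the product end and a C5-C9 distance of 1.56 Å in the path's last minimum.

B: And at the saddle point, taking C7-C6 first?

A: The computed structure has a C7-C6 distance of 2.18 Å at the saddle point. The guess of 2.12 Å for C7-C6 lay 0.06 Å too short.

B: The other bond?

A: The same structure has C5-C9 of length 2.22 Å at the transition state. The forecast of 2.36 Å for C5-C9 came out 0.14 Å too long. The carbonyl group on the alkene lies away from the diene (exo), and the other approach is not told here.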